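`[CH:9]#[N+:8][CH2-:1].CC(C)N(C)[C:3]#[N:4]`

Which bonds have to be made here? Two, C9-C3 and C1-N4, and you read them off the reaction as drawn: `[CH:9]#[N+:8][CH2-:1].CC(C)N(C)[C:3]#[N:4]>>CC(C)N(C)[C:3]1=[N:4][CH2:1][N:8]=[CH:9]1`. The step drawn here, read from left to right, is a 1,3-dipolar cycloaddition of a nitrile ylide to a nitrile.

What stands on the left? The nitrile ylide `[CH:9]#[N+:8][CH2-:1]` is a chain of three heavy atoms: C9, N8 and C1. N8 carries the formal positive charge, and C1, a methylene end, carries the formal negative charge. C9 bears one hydrogen and shares a triple bond with N8. Its partner, the nitrile `CC(C)N(C)[C:3]#[N:4]`, has C3 triple-bonded to N4. What else sits on C3? A nitrogen carrying a methyl group and an isopropyl group. N4 has no substituent beyond C3.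

And on the right? The product `CC(C)N(C)[C:3]1=[N:4][CH2:1][N:8]=[CH:9]1` is one five-membered ring with no formal charges. C9-C3 is a new bond, and it joins the hydrogen-bearing carbon of the ylide to the carbon with the amino nitrogen. C1-N4 is the other new bond, and it puts the methylene between N4 and N8. What is gone? No atom leaves its partner; you lose one of three bonds in two places. C3-N4 is triple on the left and double on the right, and N8 and C9 likewise share a double bond on the right.

Electronic energies in the gas phase are used throughout; reaction energies are differences between the separate, relaxed molecules of the two sides; only the level of the energy changes: the geometries are those of B3LYP-D3(BJ)/def2-SVP. At M06-2X/def2-TZVP this step's reaction energy is -66.8 kcal/mol; at ωB97M-V/def2-TZVP it is -70.6 kcal/mol; the shift is -3.8 kcal/mol. Over 39 counted steps of this class, shifts run from -4.1 kcal/mol to -3.3 kcal/mol in eight cases of ten, with a median of -3.8 kcal/mol; this step is among those counted and lies inside that span. For a further step of this class, take 3.8 kcal/mol off the value at M06-2X/def2-TZVP, and the result estimates its reaction energy at ωB97M-V/def2-TZVP, with a margin of 0.5 kcal/mol (how far the span above reaches from its median); that margin is on the change of level alone. Worked on this step, -66.8 kcal/mol less 3.8 kcal/mol makes -70.6 kcal/mol: the value at ωB97M-V/def2-TZVP, to the tenth.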